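The reactant `[CH2:8]=[CH:1][C:7](=[CH2:3])N` is a chain of four carbon atoms with two double bonds as drawn. An amino group sits on C7, one of the two inner carbons. C7 carries the methylene end C3 and is joined to C1, which bears one hydrogen and carries the other methylene end, C8. The two chain ends, C3 and C8, hold hydrogens alone.

What has to change to reach the product `NC1=CCC1`? The labelled reaction is `N[C:7](=[CH2:3])[CH:1]=[CH2:8]>>N[C:7]1=[CH:1][CH2:8][CH2:3]1`. C3-C8 forms, and a ring closes. C7-C3 drops to a single bond, C1-C8 drops to a single bond, and C7-C1 rises to a double bond. The amino group stays on C7, which in the product is one carbon of the ring's double bond.

What shape does the saddle point have? C3, C7, C1 and C8 are the reacting atoms, and at the saddle point they form a ring of four atoms.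

How high is the barrier of this ring closure, and how far does the number depend on the level that is asked? An answer needs a convention, and in what comes next the level is B3LYP-D3(BJ)/def2-SVP in the gas phase and the energies are given in electronic energy, unless something else is named; a barrier is counted from the minimum at the reactant end of the path. The other levels are single points on the structures found at that level.

What does the dispersion term do to the barrier? The calculation finds that at B3LYP-D3(BJ)/def2-SVP, in electronic energy, the D3(BJ) dispersion term moves the barrier, counted from the minimum at the reactant end of the path, by 0.1 kcal/mol, which counts as about the same.

What does the second change of level do? Here, in electronic energy in the gas phase, the change from B3LYP-D3(BJ)/def2-SVP to M06-2X/def2-TZVP//B3LYP-D3(BJ)/def2-SVP raises the barrier, counted from the minimum at the reactant end of the path, by 1.7 kcal/mol.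

With the shifts told, what are the barriers themselves? In the same order of levels, keeping the structures of the saddle point and of the minima on both sides as B3LYP-D3(BJ)/def2-SVP gave them, the barrier in electronic energy above the minimum at the reactant end of the path in the gas phase is 42.0 kcal/mol at B3LYP-D3(BJ)/def2-SVP, 42.1 kcal/mol at B3LYP/def2-SVP and 43.6 kcal/mol at M06-2X/def2-TZVP.

Where does the product lie relative to the reactant? At the geometry's own level the ring closure has a reaction energy of 6.1 kcal/mol in electronic energy between the minima at the two ends of the path at B3LYP-D3(BJ)/def2-SVP in the gas phase. Leaving out the dispersion term, the computed value is a reaction energy of 5.7 kcal/mol in electronic energy between the minima at the two ends of the path at B3LYP/def2-SVP//B3LYP-D3(BJ)/def2-SVP in the gas phase. The remaining level yields a reaction energy of 5.9 kcal/mol in electronic energy between the minima at the two ends of the path at M06-2X/def2-TZVP//B3LYP-D3(BJ)/def2-SVP in the gas phase.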